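`N#C/[CH:9]=[CH:7]\[CH:3]=[CH2:1].O=C/[CH:6]=[CH:8]/Cl`

Six carbons carry all the change at the saddle point: C1, C3, C7 and C9 of the diene `C=C/C=C\C#N`, and C6 and C8 of the chloro enal `O=C/C=C/Cl`. At the transition state these reacting atoms form a ring of six, with the diene s-cis and the approach exo. Written with labels, the step is `N#C/[CH:9]=[CH:7]\[CH:3]=[CH2:1].O=C/[CH:6]=[CH:8]/Cl>>N#C[C@@H:9]1[CH:7]=[CH:3][CH2:1][C@H:6](C=O)[C@H:8]1Cl`.

The drawn structures tell the rest. C1-C6 forms, joining the methylene end of the diene to the carbon that bears the aldehyde group. C9-C8 forms, joining the carbon with the cyano group to the carbon with the chlorine. C3-C7 rises to a double bond. C1-C3 drops to a single bond, C7-C9 drops to a single bond, and C6-C8 drops to a single bond. The product `N#C[C@@H]1C=CC[C@H](C=O)[C@H]1Cl` is a cyclohexene with the cyano group, the chlorine and the aldehyde group on three neighbouring ring carbons.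

The saddle point and the minima on both sides were optimised at B3LYP-D3(BJ)/def2-SVP in the gas phase. Every other level named below is a single point on those structures. A chemist who finds a barrier quoted for this cycloaddition has to ask at which level it was obtained. How far does the number differ when the level is exchanged? Which way does each shift go?

A word on conventions comes before any energy: what follows is electronic energy at B3LYP-D3(BJ)/def2-SVP in the gas phase wherever nothing else is named, with each barrier counted from the separated molecules.

The shifts come next, taken level by level. For the plain hybrid with the small basis set, set against B3LYP-D3(BJ)/def2-SVP, B3LYP/6-31G(d)//B3LYP-D3(BJ)/def2-SVP raises the barrier, counted from the separated molecules, by 11.8 kcal/mol, both in electronic energy in the gas phase. For the next level, set against B3LYP-D3(BJ)/def2-SVP, PBE0-D3(BJ)/def2-TZVP//B3LYP-D3(BJ)/def2-SVP raises the barrier, counted from the separated molecules, by 2.5 kcal/mol, both in electronic energy in the gas phase. For the remaining level, set against B3LYP-D3(BJ)/def2-SVP, ωB97X-D/def2-TZVP//B3LYP-D3(BJ)/def2-SVP raises the barrier, counted from the separated molecules, by 9.5 kcal/mol, both in electronic energy in the gas phase.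

How high, then, is the barrier in each case? The geometry's own level yields an 18.8 kcal/mol barrier in electronic energy above the separated molecules at B3LYP-D3(BJ)/def2-SVP in the gas phase. The single point that comes next in the same order has a 30.7 kcal/mol barrier in electronic energy above the separated molecules at B3LYP/6-31G(d)//B3LYP-D3(BJ)/def2-SVP in the gas phase. After that the calculation finds a 21.3 kcal/mol barrier in electronic energy above the separated molecules at PBE0-D3(BJ)/def2-TZVP//B3LYP-D3(BJ)/def2-SVP in the gas phase. The remaining single point comes out as a 28.3 kcal/mol barrier in electronic energy above the separated molecules at ωB97X-D/def2-TZVP//B3LYP-D3(BJ)/def2-SVP in the gas phase.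

What about the energy set free once both new bonds are made? The optimisation level itself has a -38.0 kcal/mol reaction energy in electronic energy between the separate, relaxed molecules of the two sides at B3LYP-D3(BJ)/def2-SVP in the gas phase. The small basis single point shows a -26.5 kcal/mol reaction energy in electronic energy between the separate, relaxed molecules of the two sides at B3LYP/6-31G(d)//B3LYP-D3(BJ)/def2-SVP in the gas phase. Then comes a -40.5 kcal/mol reaction energy in electronic energy between the separate, relaxed molecules of the two sides at PBE0-D3(BJ)/def2-TZVP//B3LYP-D3(BJ)/def2-SVP in the gas phase. The series closes with a -37.8 kcal/mol reaction energy in electronic energy between the separate, relaxed molecules of the two sides at ωB97X-D/def2-TZVP//B3LYP-D3(BJ)/def2-SVP in the gas phase.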